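Notes to self on this step: `O=[C:1]=[CH:9]F.FC(F)(F)c1ccc([CH:2]=[O:8])cc1>>O=[C:1]1[C@@H:9](F)[C@@H:2](c2ccc(C(F)(F)F)cc2)[O:8]1`.

In `O=[C:1]=[CH:9]F`, C1 is the central ketene carbon, double-bonded to its oxygen and to C9, and C9 carries the fluorine and one hydrogen. In `[O:8]=[CH:2]c1ccc(C(F)(F)F)cc1`, the carbonyl carbon C2 carries one hydrogen and a benzene ring, and that ring has a trifluoromethyl group para to C2. O8 is the carbonyl oxygen on C2.

Two bonds form: C9-C2 and C1-O8. C9-C1 drops to a single bond, and C2-O8 drops to a single bond. The product `O=C1O[C@H](c2ccc(C(F)(F)F)cc2)[C@@H]1F` is drawn with a four-membered ring, and the fluorine and the aryl group stand on neighbouring ring carbons.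

What do I need to pin down? How high is the saddle point of this step? Which number do I write down as the barrier, and how far does it move from one level of theory to another?

For these notes, barriers are counted from the separated molecules; unless something else is named they are given in electronic energy, in the gas phase, at ωB97M-V/def2-TZVP//B3LYP-D3(BJ)/def2-SVP. On that footing, the calculation gives this step a 13.0 kcal/mol barrier in electronic energy above the separated molecules at ωB97M-V/def2-TZVP//B3LYP-D3(BJ)/def2-SVP in the gas phase.

Now the other numbers for this one saddle point. Side by side, the barrier in electronic energy above the separated molecules in the gas phase, always with the saddle point and the minima on both sides as optimised at B3LYP-D3(BJ)/def2-SVP, comes to 7.7 kcal/mol at B3LYP-D3(BJ)/def2-SVP, 6.3 kcal/mol at B3LYP-D3(BJ)/6-31G(d), 6.3 kcal/mol at PBE0-D3(BJ)/def2-SVP, 14.6 kcal/mol at ωB97X-D/6-311+G(d,p) and 13.0 kcal/mol at ωB97M-V/def2-TZVP.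

Next come the shifts against the level that produced the geometries, one at a time. First, going from B3LYP-D3(BJ)/def2-SVP to B3LYP-D3(BJ)/6-31G(d)//B3LYP-D3(BJ)/def2-SVP, in electronic energy in the gas phase, lowers the barrier, counted from the separated molecules, by 1.4 kcal/mol. Second, going from B3LYP-D3(BJ)/def2-SVP to PBE0-D3(BJ)/def2-SVP//B3LYP-D3(BJ)/def2-SVP, in electronic energy in the gas phase, lowers the barrier, counted from the separated molecules, by 1.4 kcal/mol. Third, going from B3LYP-D3(BJ)/def2-SVP to ωB97X-D/6-311+G(d,p)//B3LYP-D3(BJ)/def2-SVP, in electronic energy in the gas phase, raises the barrier, counted from the separated molecules, by 6.9 kcal/mol.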